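Which bonds have to be made and broken in `C[C:1](C)=[CH:8][CH2:9][O:2][S@@:3](=O)c1ccccc1F>>C[C:1](C)([CH:8]=[CH2:9])[S:3](=O)(c1ccccc1F)=[O:2]`? You have to make C1-S3 and break C9-O2. The step drawn here, read from left to right, is a [2,3] rearrangement of an allyl sulfinate to an allyl sulfone.

What do you have on the left? The reactant, `C[C:1](C)=[CH:8][CH2:9][O:2][S@@:3](=O)c1ccccc1F`, is an ester of a sulfinic acid. S3 carries a doubly bonded oxygen, a benzene ring with a fluorine ortho to the sulfur, and a single bond to O2. It is a stereocentre, drawn with one defined configuration. From O2 you walk on to C9, a methylene group, and from there to C8, which bears one hydrogen. C8 is doubly bonded to C1, and C1 carries two methyl groups. Read along that line and you have a chain of five atoms, from C1 through C8, C9 and O2 to S3, and the new bond joins its two ends.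

And on the right? The product, `[CH2:9]=[CH:8][C:1](C)(C)[S:3](=O)(=[O:2])c1ccccc1F`, is a sulfone. S3 now bears two doubly bonded oxygens, the fluorinated ring and C1. C1 has no hydrogen: its four partners are S3, the two methyl groups and C8.

What happens to the bonds in between? C1-C8 drops to a single bond, C8-C9 rises to a double bond, and O2-S3 rises to a double bond. Where does that leave C9? It is now the methylene end of a vinyl group on C1. And the stereocentre? The two oxygens on S3 are drawn alike, so the product has none at sulfur.

Reaction energies are differences between the reactant and the product, each at its lowest located minimum; one set of geometries, optimised at B3LYP-D3(BJ)/def2-SVP, serves both levels; the comparison is of electronic energies in the gas phase. The reaction energy of this step is 3.4 kcal/mol at B3LYP-D3(BJ)/def2-SVP, -9.2 kcal/mol at ωB97M-V/def2-TZVP: a shift of -12.6 kcal/mol; the reaction energy's sign turns between the two levels. In this class, with 98 steps counted, the median shift is -14.6 kcal/mol, with eight of ten between -15.4 kcal/mol and -13.5 kcal/mol; this step, not one of those counted, lies over that span. Given a further step of the class, take 14.6 kcal/mol off its reaction energy at B3LYP-D3(BJ)/def2-SVP to estimate the one at ωB97M-V/def2-TZVP, usually to within 1.1 kcal/mol, as far as that span reaches from the median; it is the shift's spread that the margin measures: how near either level comes to the true value is another matter. For this step the rule yields 3.4 kcal/mol less 14.6 kcal/mol, that is -11.2 kcal/mol; the calculation at ωB97M-V/def2-TZVP has -9.2 kcal/mol, a gap of 2.0 kcal/mol, outside the margin; if the 14.6 kcal/mol is left out, the gap comes to 12.6 kcal/mol.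

How often such an estimate holds was counted on some computed cases of the class; for further cases it may hold less often.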